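The ethoxy member: `CCO/[C:3]([C:7](CC)=[O:4])=[C:8](\C)[O:2][C:6](C)=O>>CCO/[C:3](=[C:7](\CC)[O:4][C:6](C)=O)[C:8](C)=[O:2]`

The bromo member: `CC[C:7](=[O:4])/[C:3](Br)=[C:8](/C)[O:2][C:6](C)=O>>CC/[C:7]([O:4][C:6](C)=O)=[C:3](\Br)[C:8](C)=[O:2]`

The two reactions drawn here belong to one class: read from left to right, each is a 1,5-shift of an acyl group between the two oxygens of an enol ester of a 1,3-dicarbonyl compound.

What stays the same in both reactions is the frame around the reacting atoms. In the ethoxy member and the bromo member alike, the reactant holds a ketone carbon, C7, with its oxygen O4, and C7 also carries an ethyl group. C7 is joined to C3, and C3 is double-bonded to C8, which carries a methyl group and the enol oxygen O2. O2 bears the acetyl group whose carbonyl carbon is C6. In each reaction O4-C6 forms and O2-C6 breaks, and the acetyl group passes from O2 to O4. Along the chain, C7-C3 rises to a double bond, C8-O2 rises to a double bond, O4-C7 drops to a single bond and C3-C8 drops to a single bond. The one group that differs stands on C3: an ethoxy group, bound through its oxygen, in the ethoxy member, and a bromine atom in the bromo member. C3 itself makes and breaks no bond as drawn; it stands next to C7 and C8, and its bonds to both change. Each product is an isomer of its reactant: an enol ester in which O4 carries the acetyl group, C7 is the enol carbon bearing the ethyl group, and C8 with O2 forms a methyl ketone.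

All barriers here are electronic energies in the gas phase; one set of geometries, from B3LYP-D3(BJ)/def2-SVP, serves both levels; at 1.0 kcal/mol or less a gap counts as too close to call; both members' barriers are counted from the reactant at its lowest located minimum.

For the ethoxy member the barrier at M06-2X/def2-TZVP is 18.5 kcal/mol, for the bromo member it is 16.7 kcal/mol; the bromo member's is the lower by 1.8 kcal/mol.

The ethoxy member's barrier stands at 16.4 kcal/mol and the bromo member's at 14.4 kcal/mol at ωB97M-V/def2-TZVP: the two lie 2.0 kcal/mol apart, and the bromo member has the lower barrier.

The barriers move by -2.1 kcal/mol for the ethoxy member and by -2.3 kcal/mol for the bromo member between M06-2X/def2-TZVP and ωB97M-V/def2-TZVP; the gap, the bromo member's barrier less the ethoxy member's, goes from -1.8 kcal/mol to -2.0 kcal/mol: a move of 0.2 kcal/mol.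

Over 311 counted pairs, made of 235 reactions of this class, a single barrier moves by a median of 2.3 kcal/mol, the gap of a pair by a median of 0.2 kcal/mol, signs left aside; eight of ten gaps keep within 0.4 kcal/mol; the order that is called at M06-2X/def2-TZVP, in 170 pairs, stands at ωB97M-V/def2-TZVP in 158, is turned round in none and is too close to call in 12; the count holds this pair too.

Should a further pair of this class come up, the gap at ωB97M-V/def2-TZVP is estimated as the gap at M06-2X/def2-TZVP, plus or minus 0.4 kcal/mol in eight cases of ten; a barrier by itself moves by 2.3 kcal/mol in the median, at least twice as far as a gap (0.2 kcal/mol); these numbers leave aside how near either level comes to the truth.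

Here the gap moves by 0.2 kcal/mol and so lies within the 0.4 kcal/mol that eight of ten keep; and the order stands: the lower barrier is the bromo member's at M06-2X/def2-TZVP and at ωB97M-V/def2-TZVP.

How often such an estimate holds was counted on some computed cases of the class; for further cases it may hold less often.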